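The bonds to be made and broken stand in the reaction as drawn, `F/[CH:3]=[CH:7]/[CH:1]=[CH2:2].C1CC1[CH:4]=[O:6]>>F[C@H:3]1[CH:7]=[CH:1][CH2:2][C@H:4](C2CC2)[O:6]1`. The step drawn here, read from left to right, is a hetero-Diels-Alder reaction of a diene with a heterodienophile. The diene is a chain of four carbons, C3, C7, C1 and C2, with a double bond at each end: C3 carries the fluorine atom and one hydrogen, and C2 is a methylene end. The heterodienophile is cyclopropanecarbaldehyde, whose carbonyl carbon C4 carries the cyclopropyl group and one hydrogen and is double-bonded to O6. Two bonds form: C2-C4 joins the methylene end to the carbonyl carbon, and C3-O6 joins the fluorine-bearing carbon to the carbonyl oxygen. C2-C1 drops to a single bond, C7-C3 drops to a single bond and C4-O6 drops to a single bond, while C1-C7 rises to a double bond. The product is a six-membered ring holding the oxygen O6, in which C3 now bears fluorine, hydrogen and O6, and C4 bears the cyclopropyl group, hydrogen and O6. The transition state is the exo one, with the cyclopropyl group as reference, and at it the reacting atoms form a ring of six atoms. In this class two molecules meet at the saddle point; level, geometries and harmonic frequencies: B3LYP-D3(BJ)/def2-SVP, gas phase; both barriers count from the separated molecules. Vibrations keep half a quantum each even at absolute zero: the zero-point energy; its change on the way to the saddle point goes into the barrier. The electronic barrier of this step, 22.0 kcal/mol, becomes 23.8 kcal/mol with zero-point energy: the correction amounts to +1.8 kcal/mol. 630 steps counted for the class: a median correction of +2.0 kcal/mol, four in five between +1.4 kcal/mol and +2.5 kcal/mol; this step's correction lies inside that range. For a further step of the class: its electronic barrier plus 2.0 kcal/mol, margin 0.6 kcal/mol: enough in at least four of five counted steps. Here: 22.0 kcal/mol plus 2.0 kcal/mol makes 24.0 kcal/mol, against 23.8 kcal/mol computed: 0.2 kcal/mol apart, inside the margin.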